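How far, and which way, is the barrier of this step corrected, and what margin do I keep for a further step of its kind?

Let us take it from the drawing, with an eye on the groups at the reacting atoms: `CO[C:1]1([CH2:8][CH:5]=O)C[N:6]1N>>CO[C:1](C[N:6](N)[CH:5]=O)=[CH2:8]`. The class of this step gathers steps that start from one molecule, drawn from two public data sets and recomputed at one level, in each of which, as here, a carbon-nitrogen bond forms, a carbon-carbon bond breaks, a carbon-nitrogen bond breaks and a carbon-carbon single bond becomes a double bond. In the steps of one class the same bonds change and the same ones share an atom; the members have at most 10 non-hydrogen atoms.

The reactant is an aziridine, a three-membered ring of C1, N6 and one methylene carbon that carries no label. C1 bears a methoxy group and a side chain. That chain starts at the methylene carbon C8, which is joined to the aldehyde carbon C5. N6, the ring nitrogen, bears an amino group. C5 bears its oxygen and one hydrogen, and it stands two bonds from C1 along the chain.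

Now the changes, bond by bond. N6-C5 forms. C5-C8 breaks. N6-C1 breaks, and this opens the three-membered ring. C1-C8 rises to a double bond. At the saddle point, N6, C5, C8 and C1 stand in a ring of four atoms. The product is an open chain: C1 now bears the methoxy group and a double bond to C8, a terminal methylene, and N6 bears a formyl group, built on C5, beside its amino group.

Both barriers count from the minimum at the reactant end of the path, at B3LYP-D3(BJ)/def2-SVP in the gas phase, with geometries and harmonic frequencies of that level; in this class one molecule passes through the saddle point. To the electronic barrier is added the change in zero-point energy, the energy that a molecule's vibrations keep even at absolute zero. This step's barrier is 41.0 kcal/mol in electronic energy and 40.1 kcal/mol with zero-point energy: a correction of -0.9 kcal/mol. -2.6 kcal/mol is the median correction over 387 of the class's steps, and -3.4 kcal/mol to -1.6 kcal/mol holds four in five of them; the step told here lies over that range. Taking 2.6 kcal/mol off the electronic barrier of each of these steps gave the one with zero-point energy to within 1.0 kcal/mol in at least four cases in five: the margin to keep. The rule's answer for this step is 38.4 kcal/mol, the calculated barrier 40.1 kcal/mol; they part by 1.7 kcal/mol: outside the margin.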